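Study notes, the step as drawn: `c1c(cccc1)C(Cc1ccccc1)([C@H]([C:3]([O-:6])=O)Oc1nc(C)cc(C)n1)c1ccccc1.[Br:2][CH2:8]C=C>>c1c(CC(c2ccccc2)(c2ccccc2)[C@H]([C:3](=O)[O:6][CH2:8]C=C)Oc2nc(cc(C)n2)C)cccc1.[Br-:2]`.

On seeing the structures, the forecaster pictured O6 of the carboxylate reaching C8 from the back and pushing out bromide. The next question was how strong a nucleophile this anion should be. The forecaster reasoned that the charge should be spread over two oxygens, and it thought the nearby pyrimidinyloxy group should help stabilise that charge. It argued that the anion would be a moderate nucleophile. Bromide was thought to be a good leaving group, and the forecaster reasoned that the vinyl group next to C8 should lower the barrier further by overlap with the p-like orbital at that carbon. The forecaster judged that the carbon bearing two phenyl groups and a benzyl group should stay clear of C8, because the primary allylic carbon would be open to attack. From all this the forecaster concluded that a real barrier should remain, and it guessed a figure for it.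

For the geometry, the forecaster expected the step to be exothermic, since a carboxylate should be a stronger base and should form a stronger bond to carbon than bromide does. It reasoned that the transition state should sit on the early side of central. It guessed a stretched C8-Br2 and a long O6-C8 at that transition state.

The step is a displacement of halide from an alkyl halide by a carboxylate.

Structures and energies were computed with OrbMol v2 (a neural network potential).

For what comes next, counting starts at the complex of the two partners, with gas-phase electronic energy, save where noted.

How high is the step? It comes with a barrier of 13.7 kcal/mol; the blind forecast of 12.0 kcal/mol for the barrier proved 1.7 kcal/mol too low. The path was traced from a single initial conformer.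

The charges and the Wiberg bond orders are those of GFN2-xTB. Around the attacking oxygen, the carboxylate group shows C3-O6 with a bond order of 1.43 in the transition structure. The bonds that form and break come in at O6-C8 with a bond order of 0.27 and C8-Br2 with a bond order of 0.50.

Now the lengths, with the new bond taken on its own. For scale, the finished ester has O6-C8 of length 1.45 Å at the product end of the path. Against that comes O6-C8 measuring 2.07 Å at the transition state. The forecast of 2.03 Å for O6-C8 ended up 0.04 Å too short.

On the bromide side, the allyl bromide has a C8-Br2 length of 1.98 Å at the path's start. Set beside it stands C8-Br2 measuring 2.44 Å at the saddle point, and the forecast of 2.35 Å for C8-Br2 ended up 0.09 Å too short. The potential was fitted to ωB97M-V with def2-TZVPD.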